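`C[O:8][C:6][CH2:1]c1c(F)c(F)c(F)c(F)c1F`

Let us begin with what you can read off the left-hand structure. C6 has just two neighbours as drawn: O8, the oxygen of the methoxy group, and C1. You will find no hydrogen on C6. Right next to it, C1 carries two hydrogens, one of them named H1, and it also carries a benzene ring. That ring has a fluorine on each of five carbons, and its sixth carbon is the one joined to C1. So the methoxy group sits on one reacting carbon and the fluorinated ring on the other.

Here is the step, with the reacting atoms labelled: `C[O:8][C:6][CH2:1]c1c(F)c(F)c(F)c(F)c1F>>C[O:8]/[CH:6]=[CH:1]/c1c(F)c(F)c(F)c(F)c1F`. Read the right-hand side against the left. The former H1 now stands on C6, C1 keeps its other hydrogen and the ring, and C6 keeps the methoxy group. The step drawn here, read from left to right, is a 1,2-shift of hydrogen in a singlet carbene.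

You can name the drawn changes from the two structures. H1-C6 forms, H1-C1 breaks, and C1-C6 rises to a double bond. Count the bonds on C6 on the right and you reach four: one to O8, one to H1 and two to C1. C1 also reaches four: two to C6, one to its hydrogen and one to the ring.

For the numbers to come, note that unless something else is named, an energy here is an electronic energy at B3LYP-D3(BJ)/def2-SVP in the gas phase and a barrier is counted from the minimum at the reactant end of the path. For the bonds, note that charges are IAO charges and bond orders are Wiberg bond orders in the IAO basis.

Now look at H1 and its two distances, to C1 and to C6. The point at 1% of the stretch of the path in which the bonds change has an electronic energy at B3LYP-D3(BJ)/def2-SVP in the gas phase of 5.3 kcal/mol above the minimum at the reactant end of the path, with 1.86 Å for H1-C6 (bond order 0.06), 1.12 Å for H1-C1 (0.85).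

Where does the transition state lie? The transition state lies at 56% of the stretch of the path in which the bonds change.

How high is the barrier? You get a 23.7 kcal/mol barrier above the minimum at the reactant end of the path, in electronic energy at B3LYP-D3(BJ)/def2-SVP in the gas phase. Beside it stands a 25.9 kcal/mol barrier above the minimum at the reactant end of the path, in electronic energy at ωB97M-V/def2-TZVP//B3LYP-D3(BJ)/def2-SVP in the gas phase.

Is the transition state early or late? Early or late is judged here by the bond orders: on average the two forming and breaking bonds have come 50% of their way at the transition state (early under 40%, late over 60%), which makes it central; the place on the way, in per cent of the stretch, is a second measure. The path runs in one stage.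

Now return to H1, and keep C1 and C6 in view. Where does H1 stand further along the path? The point at 96% of the stretch of the path in which the bonds change has an electronic energy at B3LYP-D3(BJ)/def2-SVP in the gas phase of 5.0 kcal/mol below the minimum at the reactant end of the path, with 1.14 Å for H1-C6 (bond order 0.86), 1.74 Å for H1-C1 (0.06).

The path goes on beyond the point at 96% of that stretch: the energy there is still 50.9 kcal/mol above the minimum at the product end of the path. The calculation gives a -55.9 kcal/mol reaction energy between the minima at the two ends of the path, in electronic energy at B3LYP-D3(BJ)/def2-SVP in the gas phase.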